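Seeing `CC[C:1]#[N+:7][CH2-:9].CO[C:5](C)=[CH2:2]>>CC[C:1]1=[N:7][CH2:9][CH2:2][C@:5]1(C)OC`, the forecaster thought of a strongly nucleophilic dipole with its negative charge gathered on C9.

What does the drawing hold? The step drawn here, read from left to right, is a 1,3-dipolar cycloaddition of a nitrile ylide to an alkene. Partner A is `[CH2-:9][N+:7]#[C:1]CC`, which bears C1, N7 and C9, and partner B is `[CH2:2]=[C:5](C)OC`, which bears C2 and C5. C1 carries an ethyl group and a triple bond to N7, and N7 is joined to C9, a methylene end. The formal charges are plus on N7 and minus on C9. In partner B, C5 bears a methyl group, a methoxy group and a double bond to the bare methylene carbon C2. Two bonds form, C1-C5 and C9-C2, and C5-C2 drops to a single bond. The product is a five-membered ring that holds a carbon-nitrogen double bond and a new stereocentre at the carbon with the methyl and methoxy groups.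

Which contact should come first? The forecaster reasoned that the electron density of partner B would sit on the terminal C2, leaving C5 as the electrophilic site. It concluded that the nucleophilic C9 should therefore reach for C2, which would also be the more open carbon, but it had the polarity rule backwards, as a nucleophile seeks the electrophilic site and not the electron-rich one. The bond from C1 to C5 was expected to trail, because C5 carried two substituents and C1 was taken, probably wrongly, for the less reactive end of the dipole; in a simple nitrile ylide that carbon is usually the more nucleophilic end. On the forecaster's reasoning, one would expect a transition state with C9-C2 clearly shorter than C1-C5.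

How high should the barrier be? The forecaster judged both partners to be electron-rich. It reasoned that the orbital match would then be moderate at best. The forecaster thought the dipole reactive enough to keep the step facile. A barrier counted from the weakly bound complex should stay on that facile side.

Where on the path should the saddle point lie? The forecaster pictured long forming bonds. The two partners should be only slightly bent from their starting shapes, and C5 should still be far from pyramidal. The transition state should therefore lie early on the way to the product.

The lengths come first. The bond between the two methylene carbons closes at a C9-C2 distance of 1.54 Å at the product end of the path, and the optimised saddle point has a C9-C2 distance of 2.50 Å at the transition state. The forecast of 2.25 Å for C9-C2 proved 0.25 Å too short. The bond at the substituted end closes at a C1-C5 distance of 1.54 Å at the product end of the path, and the saddle point has a C1-C5 distance of 2.35 Å at the transition state. The forecast of 2.65 Å for C1-C5 proved 0.30 Å too long. C9-C2 at the transition state, 2.50 Å, is longer than C1-C5, 2.35 Å.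

Next comes the state of the bonds at the saddle point. The bond orders are of Wiberg's kind, in the IAO basis and the charges are IAO charges, at B3LYP-D3(BJ)/def2-SVP. The two new bonds appear as C1-C5 with a bond order of 0.24 at the transition state and C9-C2 with a bond order of 0.26. Inside the old framework the calculation has C5-C2 with a bond order of 1.58 and C9-N7 with a bond order of 1.43. On average the two forming bonds stand at 26% of their change in bond order. The blind forecast that the transition state would be early holds: the saddle point is early.

How many stages does the path have, and how do the two new bonds move along it? The path has a single stage, and along the path C9-C2 and C1-C5 change together.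

What remains is the energy. Unless something else is named, an energy here is an electronic energy at ωB97M-V/def2-TZVP on geometries from B3LYP-D3(BJ)/def2-SVP in the gas phase and a barrier is counted from the complex of the two partners. For the whole step the calculation has a -67.4 kcal/mol reaction energy at ωB97M-V/def2-TZVP//B3LYP-D3(BJ)/def2-SVP in the gas phase, in electronic energy, between the minima at the two ends of the path.

Now the height of the climb. Keeping the structures of the saddle point and of the minima on both sides as B3LYP-D3(BJ)/def2-SVP gave them, the barrier in electronic energy above the complex of the two partners in the gas phase is 15.7 kcal/mol at B3LYP-D3(BJ)/def2-SVP, 14.7 kcal/mol at B3LYP-D3(BJ)/6-31G(d), 15.7 kcal/mol at B3LYP-D3(BJ)/def2-TZVP, 18.1 kcal/mol at ωB97X-D/def2-TZVP and 16.6 kcal/mol at ωB97M-V/def2-TZVP. The blind forecast of 14.0 kcal/mol for the barrier in electronic energy above the complex of the two partners at ωB97M-V/def2-TZVP//B3LYP-D3(BJ)/def2-SVP in the gas phase proved 2.6 kcal/mol too low.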